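Question: how does `C=C(C(C)=O)N(C)C(N)=O` split into `C=C=NC` and `CC(=O)C(N)=O` in one elementary step, what does the saddle point look like, and what does the step cost?

The drawn structures come first. In the labelled reactant `C=[C:8]([C:9](C)=O)[N:7](C)[C:3](N)=O`, C8 is the inner carbon of a terminal alkene. It carries two further groups: the acetyl group, whose carbonyl carbon is C9, and the nitrogen N7. N7 bears a methyl group and the carbonyl carbon C3, and C3 carries an amino group as well as its oxygen. C9 and C3 are both carbonyl carbons, and both hang on the N7-C8 unit.

The products tell which bonds change. In `C[C:9](=O)[C:3](N)=O` the two carbonyl carbons are joined, so C3-C9 forms. In `C=[C:8]=[N:7]C` neither carbonyl group remains, so C8-C9 breaks and N7-C3 breaks. N7-C8 rises to a double bond. The reacting atoms C3, N7, C8 and C9 form a ring of four atoms at the transition state. Three questions are open. How long are the three forming and breaking bonds at the saddle point? Which of them has come furthest? How high is the barrier?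

The saddle point and the energies are the RGD1 data set's: electronic energies at B3LYP-D3/TZVP in the gas phase, each side as the set optimised it, each molecule on its own. The set assigned the saddle point to this reaction with a trained classifier and reports no path followed from it at a DFT level. Bond orders (Wiberg, IAO basis) and IAO charges are ours, at B3LYP-D3(BJ)/def2-SVP on the set's geometries.

On the lengths, the optimised saddle point has C3-C9 at 2.03 Å and C8-C9 at 2.23 Å and N7-C3 at 1.53 Å at the transition state. The bond orders speak to how much of each breaking bond remains: the bond order of N7-C3 at the transition state, 0.75, is larger than that of C8-C9, 0.24. Expressed as shares of change, C8-C9 has made 75% of its change in bond order at the transition state, and N7-C3 has made 31% of its change in bond order. For the new bond, C3-C9 has made 43% of its change in bond order. Comparing the acetyl side's two bonds, C8-C9 is further along than C3-C9 at the transition state. Between the two breaking bonds, at the transition state, C8-C9 is further along than N7-C3. The fourth side of the ring shows up as N7-C8 with a bond order of 1.67 at the transition state.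

Does the saddle point look like the reactant or like the products? Over all three bonds, the three forming and breaking bonds have made 50% of their change in bond order on average at the transition state, and the saddle point is central.

Now the energies. The calculation finds a 93.4 kcal/mol barrier above the reactant. The comparison of the two sides comes out as a 28.2 kcal/mol reaction energy. For the back reaction there is a reverse barrier above the separate products that comes to 65.2 kcal/mol.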